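`FC(F)(F)[C:4]1=[CH:3][C@@H:2](C2CC2)[O:5]1>>FC(F)(F)[C:4](/[CH:3]=[CH:2]/C1CC1)=[O:5]`

`O=[N+]([O-])c1cccc([C@@H:2]2[CH:3]=[C:4](C(F)(F)F)[O:5]2)c1>>O=[N+]([O-])c1cccc(/[CH:2]=[CH:3]/[C:4](C(F)(F)F)=[O:5])c1`

The pair shown is made of two reactions of a single class: from left to right as drawn, a four-electron ring opening of a 2H-oxete each time.

Single change between the two: the group on C2, a cyclopropyl ring in the cyclopropyl member and a 3-nitrophenyl group in the 3-nitrophenyl member. Left-hand side, both members: an oxete, a four-membered ring holding one oxygen. Its atoms run C2, C3, C4, O5 and back to C2, with the carbon-carbon double bond between C3 and C4 and a trifluoromethyl group on C4. Right-hand side, both members: an open chain, a trifluoromethyl ketone with C4 as the carbonyl carbon and O5 as the carbonyl oxygen. Bond changes, told once for both: O5-C2 breaks, and the ring is gone. O5-C4 rises to a double bond. C3-C2 rises to a double bond. C4-C3 drops to a single bond. Now the changed group: it stands directly on C2, on both sides, so it sits on an atom whose bonds change. On the left, C2 is the ring carbon between O5 and C3, and it holds one hydrogen besides the group. On the right, C2 is the end of the new double bond, with the group trans to C4. The nitro group of the 3-nitrophenyl member is further off: it stands on the benzene ring, two ring bonds from the carbon attached to C2.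

In the solvent model no structure is relaxed again: reactants and products stand as optimised in the gas phase; for both members the reaction energy is taken between the reactant and the product, each at its lowest located minimum, right-hand side less left-hand side; only the medium changes; the reaction energies stay electronic and at B3LYP-D3(BJ)/def2-SVP; reaction energies are ranked with their signs, the more negative being the lower, and not ranked at 1.0 kcal/mol or less apart.

In the gas phase, -30.8 kcal/mol is computed as the reaction energy of the cyclopropyl member, -32.2 kcal/mol as that of the 3-nitrophenyl member, so that the 3-nitrophenyl member lies 1.4 kcal/mol lower.

For the reaction energy in a conductor-like polarizable continuum model of acetonitrile the calculation returns -32.1 kcal/mol for the cyclopropyl member and -33.5 kcal/mol for the 3-nitrophenyl member: a difference of 1.4 kcal/mol, and the 3-nitrophenyl member lies lower.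

The 3-nitrophenyl member's reaction energy less the cyclopropyl member's equals the energy of an exchange on paper, in which the 3-nitrophenyl member's reaction runs forwards and the cyclopropyl member's backwards.

The step from the gas phase to the conductor-like model of acetonitrile changes the reaction energy of the cyclopropyl member by -1.3 kcal/mol and that of the 3-nitrophenyl member by -1.3 kcal/mol: the difference stays at -1.4 kcal/mol, the same to the tenth.

For 368 pairs from 264 reactions of the class, this change of medium shifts a reaction energy by 1.0 kcal/mol and the difference within a pair by 0.6 kcal/mol, median sizes; in eight pairs out of ten the difference changes by at most 1.1 kcal/mol; 303 pairs can be ranked in the gas phase, and in the conductor-like model of acetonitrile the ranking is unchanged in 289, reversed in none and lost, as too close, in 14; this pair is part of that count.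

For a pair of the class that was not counted, estimate the difference in the conductor-like model of acetonitrile by the one in the gas phase; eight times out of ten the two lie within 1.1 kcal/mol; the ranking is kept in 289 of 303 ranked pairs; single reaction energies are shifted more, but less than twice as much: 1.0 kcal/mol against 0.6 kcal/mol in the median; the 1.1 kcal/mol reflects how the differences scatter, not how accurate the continuum model is.

The rule holds exactly here: the difference is the same to the tenth at both settings; in the gas phase as in the conductor-like model of acetonitrile, the lower reaction energy belongs to the 3-nitrophenyl member.

How often such an estimate holds was counted on some computed cases of the class; for further cases it may hold less often.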